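The groups at the reacting atoms can be read directly from the reaction as drawn: `C[C:2](C)=[C:1]=O.C[C:8]#[CH:3]>>C[C:2]1(C)[C:1](=O)[C:8](C)=[CH:3]1`. As drawn, from left to right, this step is a [2+2] cycloaddition of a ketene with an alkyne to a cyclobutenone.

The ketene `C[C:2](C)=[C:1]=O` is dimethylketene. Two methyl groups sit on C2, and these are the only substituents at that carbon beside its double bond to C1. C1 carries a doubly bonded oxygen and bears nothing else, which places it between C2 and the oxygen in an unbranched chain of three atoms. The alkyne `C[C:8]#[CH:3]` is propyne. Its triple bond joins C8 and C3. C8 bears a methyl group, while C3 is the terminal carbon and bears a single hydrogen.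

Two bonds form between the molecules. C2-C3 forms, linking the dimethyl-substituted carbon of the ketene to the hydrogen-bearing end of the alkyne. C1-C8 forms, linking the carbon that holds the oxygen to the methyl-bearing carbon of the alkyne. C2-C1 drops to a single bond, and the double bond from C1 to the oxygen remains in the drawn product. C8-C3 drops from a triple to a double bond.

New in the product `C[C:8]1=[CH:3][C:2](C)(C)[C:1]1=O` is a four-membered carbon ring, with the atoms in the order C2, C1, C8, C3. C2 now bears its two methyl groups and two ring bonds, C1 is a ring carbonyl carbon, and the ring double bond joins C8, with its methyl group, to C3, with its hydrogen.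

Counted from the separated molecules: electronic energies, gas phase, geometries from B3LYP-D3(BJ)/def2-SVP throughout. From M06-2X/def2-TZVP to ωB97M-V/def2-TZVP this step's barrier goes from 30.1 kcal/mol to 29.3 kcal/mol: by -0.8 kcal/mol. That move has a median of -0.8 kcal/mol in its class (33 steps computed alike) and runs from -1.4 kcal/mol to +0.3 kcal/mol in eight of ten: this step lies inside that span. A next step of this class computed alike: its barrier at M06-2X/def2-TZVP plus the class's median, give or take 1.1 kcal/mol, is what to expect at ωB97M-V/def2-TZVP: it held in eight of ten or more of these steps. On this step itself 30.1 kcal/mol with the median added gives 29.3 kcal/mol, 0.0 kcal/mol from the 29.3 kcal/mol at ωB97M-V/def2-TZVP: within that allowance; with nothing added the two barriers lie 0.8 kcal/mol apart; this step is itself among the 33 steps counted.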